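Start with the groups in `CC(C)[C:7]1=[CH:10][C@H:5]2[N:3]=[N:11][C@:2]1(C)[N:8]=[N:9]2>>CC(C)[c:7]1[c:2](C)[n:11][n:3][cH:5][cH:10]1.[N:9]#[N:8]`: the bridgehead C2 carries a methyl group, the bridgehead C5 carries a hydrogen, C7, next to C2, carries an isopropyl group, and C10, next to C5, carries a hydrogen.

As drawn, from left to right, this step is a retro-Diels-Alder loss of dinitrogen from the bicyclic adduct of an azine and an alkyne.

On the left stands one molecule, a bicycle with C2 and C5 as its bridgeheads. Three bridges of two atoms each link them: the carbon pair C7 and C10, the nitrogen pair N3 and N11, and the nitrogen pair N8 and N9. Each bridge is drawn with a double bond. On the right stand two molecules. One is `C[c:2]1[n:11][n:3][cH:5][cH:10][c:7]1C(C)C`, a six-membered ring of four carbons and two adjacent nitrogens, N3 and N11. The other is `[N:9]#[N:8]`, made of N8 and N9. Two bonds break, C2-N8 and N9-C5, and these cut the N8-N9 bridge away from both bridgeheads. No new bond joins atoms that were apart in the bicycle. Inside the ring, C2-N11, C2-C7, C5-N3 and C5-C10 each gain double-bond character, while N3-N11 and C7-C10, drawn double in the bicycle, give up part of theirs. N8-N9, double in the bicycle, ends as the triple bond of the small molecule.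

One set of geometries, optimised at B3LYP-D3(BJ)/def2-SVP, serves both levels; a reaction energy is the difference between the separate, relaxed molecules of the two sides; electronic energies in the gas phase are used throughout. For this step the calculation gives a reaction energy of -64.2 kcal/mol at B3LYP/def2-SVP and of -59.0 kcal/mol at B3LYP-D3(BJ)/def2-SVP; the shift is +5.2 kcal/mol. Over 54 counted steps of this class, the median shift is +5.2 kcal/mol and eight of ten fall between +5.0 kcal/mol and +5.4 kcal/mol; among those counted, this step lies inside that span. For a further step of this class, the reaction energy at B3LYP-D3(BJ)/def2-SVP is estimated as the one at B3LYP/def2-SVP plus 5.2 kcal/mol, usually to within 0.2 kcal/mol (how far that span reaches from its median); what the margin covers is the shift's spread among the counted steps, not the error of either level. On this step -64.2 kcal/mol plus 5.2 kcal/mol gives -59.0 kcal/mol, which is the value computed at B3LYP-D3(BJ)/def2-SVP to the tenth; the rule aside, 5.2 kcal/mol separates the value at B3LYP/def2-SVP from the value at B3LYP-D3(BJ)/def2-SVP.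

How often such an estimate holds was counted on some computed cases of the class; for further cases it may hold less often.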